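How close can somebody come to the barrier of this step, and to the two key distances at its transition state, from the drawings alone?

Let us begin with what the forecaster could see: the structures, the bonds that change, the level and the medium. It could see no number of the calculation. The step as drawn is `COc1ccc2c(c1)c([S@:4]([CH2:3][CH:8]=[CH2:5])=[O:7])c(C(=O)Nc1nn[nH]n1)n2-c1ccccc1>>c1(ccccc1)-n1c(C(Nc2nn[nH]n2)=O)c(c2c1ccc(OC)c2)[S:4][O:7][CH2:5][CH:8]=[CH2:3]`. As drawn, the step is a [2,3]-sigmatropic shift of an allyl sulfoxide.

Read the drawing atom by atom. In the reactant S4 carries O7, C3 and a ring carbon. C3 is joined to C8, and C8 is double-bonded to C5. Between the two drawings the new bond C5-O7 forms and C3-S4 breaks. C5-C8 drops to a single bond, C8-C3 rises to a double bond, and S4-O7 falls to a single bond.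

Now the forecaster's reasoning on the height of the barrier. The forecaster reasoned that the allylic C3-S4 bond would be weak and that the strongly polarised O7 would attack C5 readily. It thought that a weak contact from the amide hydrogen to O7 would stabilise the reactant and make the oxygen less nucleophilic. It expected conjugation of the sulfur with the ring to help the transition state. The forecaster judged that these effects would roughly offset each other. It concluded that the barrier should be an ordinary one for an aryl allyl sulfoxide.

On the geometry the forecaster reasoned that bonds to sulfur would be long and would remain loose at the transition state. It expected C3-S4 to be clearly stretched there. It expected C5-O7 to be clearly unformed at that point.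

Now for the calculation. Behind both geometries and energies stands OrbMol v2 (a neural network potential). The scale is gas-phase electronic energy, from the minimum at the start of the path. This step has a 24.8 kcal/mol barrier. The blind forecast of 22.0 kcal/mol for the barrier lay 2.8 kcal/mol too low. The energy balance of the step comes to a -2.8 kcal/mol reaction energy between the path's two minima. The barrier rests on one initial conformer.

Next comes the bonding at the saddle point. The Wiberg bond orders are those of GFN2-xTB. The three bonds that shift in order appear there as S4-O7 with a bond order of 1.58 at the transition state, C8-C3 with a bond order of 1.49 and C5-C8 with a bond order of 1.44. The same structure has C5-O7 with a bond order of 0.35 and C3-S4 with a bond order of 0.36.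

That leaves the distances, beginning at sulfur. The optimised reactant has C3-S4 at 1.84 Å at the reactant end, and the saddle point has C3-S4 at 2.40 Å in the transition structure. The guess of 2.35 Å for C3-S4 turned out 0.05 Å too short.

On the oxygen side, the product has C5-O7 of length 1.43 Å at the product end, and the saddle point has C5-O7 measuring 1.99 Å at the saddle. The guess of 2.05 Å for C5-O7 proved 0.06 Å too long. The potential was fitted to ωB97M-V/def2-TZVPD. The energy of the saddle point was lowered by three tenths of a kcal/mol, a correction fitted to DFT on steps of this kind. The gas-phase reaction energy does not settle the direction: in solution an allylic sulfoxide is usually more stable than its sulfenate, though less so with an electron-poor ring on sulfur.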